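A phenyl group and a methoxy group sit on reacting atoms in `O=c1o[cH:3][c:8](-c2ccccc2)[cH:5][cH:1]1.CO[C:7]#[CH:4]>>CO[C:7]1=[CH:4][C@@H:1]2C(=O)O[C@H:3]1[C:8](c1ccccc1)=[CH:5]2`. As drawn, from left to right, this step is a Diels-Alder reaction of a 2-pyrone with an alkyne. The pyrone `O=c1[cH:1][cH:5][c:8](-c2ccccc2)[cH:3]o1` is a six-membered ring of five carbons and one oxygen, with a carbonyl group on the ring carbon next to that oxygen. Reading round the ring from the oxygen, C3 bears one hydrogen, C8 bears the phenyl group, C5 and C1 bear one hydrogen each, and the carbonyl carbon stands between C1 and the ring oxygen. Drawn with localised bonds, the ring has its two carbon-carbon double bonds at C3-C8 and C1-C5. The alkyne `[CH:4]#[C:7]OC` has C7, which bears the methoxy group through its oxygen, triply bonded to C4, which bears one hydrogen. Two bonds form, C1-C4 and C3-C7: the hydrogen-bearing alkyne carbon joins the ring carbon beside the carbonyl carbon, and the methoxy-bearing alkyne carbon joins the ring carbon beside the ring oxygen. C5-C8 rises to a double bond, and C1-C5 and C8-C3 each drop to a single bond. The triple bond C4-C7 becomes a double bond. The product holds a new six-membered carbon ring through C1, C4, C7, C3, C8 and C5, and the carbonyl carbon and the ring oxygen now link C1 and C3 as a lactone bridge. C1 and C3 each bear one hydrogen and three ring bonds, C7 bears the methoxy group, and C8 bears the phenyl group. Counted from the separated molecules: electronic energies, gas phase, geometries from B3LYP-D3(BJ)/def2-SVP throughout. From B3LYP/def2-SVP to B3LYP-D3(BJ)/def2-SVP this step's barrier goes from 24.6 kcal/mol to 15.9 kcal/mol: by -8.7 kcal/mol. Among the 77 steps of its class computed alike the median move is -10.0 kcal/mol; between -11.0 kcal/mol and -8.9 kcal/mol lie eight of ten: this step lies over the upper end of that span. A next step of this class computed alike: its barrier at B3LYP/def2-SVP plus the class's median, give or take 1.1 kcal/mol, is what to expect at B3LYP-D3(BJ)/def2-SVP: it held in eight of ten or more of these steps. For this step the sum is 14.6 kcal/mol and the barrier at B3LYP-D3(BJ)/def2-SVP 15.9 kcal/mol: 1.3 kcal/mol apart, outside the allowance; without the median added the miss is 8.7 kcal/mol; this step is itself among the 77 steps counted.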